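The forecaster's first thought on seeing `CC(=O)OC[C:3]1=[C:7](C(F)(F)F)[CH2:2][N:1]=[N:6][CH2:8]1>>CC(=O)OC[C:3]([C:7](C(F)(F)F)=[CH2:2])=[CH2:8].[N:1]#[N:6]` was of the dinitrogen on the right, and of how much its release would be worth.

Reading the left side slowly: the six-membered ring runs C3, C7, C2, N1, N6, C8 and back to C3. It holds one double bond between C3 and C7 and another between N1 and N6. C2 and C8 are the two methylene carbons, each bonded to one nitrogen. C7 bears the trifluoromethyl group, and C3 bears the side chain with the ester group.

As drawn, from left to right, this step is a retro-Diels-Alder loss of dinitrogen from a 3,6-dihydropyridazine to a diene.

On the way to the right side, C2-N1 and C8-N6 break, and dinitrogen leaves the ring. C2-C7 rises to a double bond, and C3-C8 rises to a double bond. C7-C3 drops to a single bond, and N6-N1 rises to a triple bond. C2 and C8 end up as the two methylene ends of the diene.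

The forecaster reasoned that the driving force should be very large, because dinitrogen would leave as an extremely stable molecule and the diene would gain conjugation. The forecaster inferred from this that the loss of dinitrogen should be easy, and it expected a barrier to match. It reasoned that so strongly downhill a fragmentation should have a transition state resembling the reactant, and an early saddle point was expected. The forecaster expected both breaking bonds to be only modestly stretched there. The forecaster judged that the two substituents should have a secondary effect, since both would sit on the unsaturated carbons and off the breaking bonds.

Now the calculation, starting from the ring bonds to nitrogen. For C2-N1 the computed path has C2-N1 at 1.50 Å at the reactant end of the path and C2-N1 at 1.80 Å at the transition state. The forecast of 2.12 Å for C2-N1 was 0.32 Å too long.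

Over to the other side of the ring, where the path has C8-N6 at 1.50 Å at the reactant end of the path and C8-N6 at 1.86 Å at the transition state. The forecast of 2.06 Å for C8-N6 was 0.20 Å too long.

Next come the bond orders and the charges: by bond order is meant the Wiberg bond order in the IAO basis, by charge the IAO charge, at B3LYP-D3(BJ)/def2-SVP. The ring bonds to nitrogen carry a C2-N1 bond order of 0.60 at the transition state and a C8-N6 bond order of 0.56. The carbon frame carries a C2-C7 bond order of 1.27 and a C3-C8 bond order of 1.30, next to a C7-C3 bond order of 1.47. Between the nitrogens stands an N6-N1 bond order of 2.37.

For the charges, the nitrogen pair is the place to begin. N1 carries a charge of -0.09 e on N1 at the reactant end of the path and a charge of -0.05 e on N1 at the transition state. N6 carries a charge of -0.09 e on N6 at the reactant end of the path and a charge of -0.05 e on N6 at the transition state. The methylene carbons are next: C2 has a charge of -0.19 e on C2 at the reactant end of the path and a charge of -0.21 e on C2 at the transition state, while C8 has a charge of -0.19 e on C8 at the reactant end of the path and a charge of -0.22 e on C8 at the transition state.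

How far along is the ring at the saddle point? C2-N1 has made 38% of its change in bond order, and C8-N6 has made 41% of its change in bond order. C8-N6 and C2-N1 are about equally far along at the transition state. On average the two breaking bonds stand at 39% of their change in bond order at the transition state. The blind forecast that the transition state would be early holds: the saddle point is early. The path runs in one stage.

That leaves the energies. The level is ωB97M-V/def2-TZVP//B3LYP-D3(BJ)/def2-SVP in the gas phase and the energies are given in electronic energy, unless something else is named; a barrier is counted from the reactant at its lowest located minimum. Across the whole step, the calculation has a reaction energy of -36.6 kcal/mol in electronic energy between the separate, relaxed molecules of the two sides at ωB97M-V/def2-TZVP//B3LYP-D3(BJ)/def2-SVP in the gas phase.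

Then the climb itself, across the functionals: the barrier in electronic energy above the reactant at its lowest located minimum in the gas phase, always with the saddle point and the minima on both sides as optimised at B3LYP-D3(BJ)/def2-SVP, comes to 10.2 kcal/mol at B3LYP-D3(BJ)/def2-SVP, 11.3 kcal/mol at M06-2X/def2-TZVP, 12.7 kcal/mol at PBE0-D3(BJ)/def2-TZVP, 13.9 kcal/mol at ωB97X-D/def2-TZVP and 12.5 kcal/mol at ωB97M-V/def2-TZVP. The blind forecast of 28.0 kcal/mol for the barrier in electronic energy above the reactant at its lowest located minimum at ωB97M-V/def2-TZVP//B3LYP-D3(BJ)/def2-SVP in the gas phase was 15.5 kcal/mol too high.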